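The isopropoxy member: `CO[C:5]1=[C:9](OC(C)C)[CH2:8][S:1](=O)(=O)[CH2:7]1>>CO[C:5]([C:9](OC(C)C)=[CH2:8])=[CH2:7].O=[S:1]=O`. The oxazol-2-yl member: `CO[C:5]1=[C:9](c2ncco2)[CH2:8][S:1](=O)(=O)[CH2:7]1>>CO[C:5]([C:9](c1ncco1)=[CH2:8])=[CH2:7].O=[S:1]=O`. Taken from left to right as drawn, the one reaction is a cheletropic loss of sulfur dioxide from a 3-sulfolene to a diene and so is the other.

Common to the isopropoxy member and the oxazol-2-yl member: a five-membered ring of S1, C7, C5, C9 and C8, with two oxo oxygens on S1, a methoxy group on C5 and a double bond between C5 and C9. Each left-hand side is this one ring molecule. Each right-hand side holds two molecules: an open-chain diene, and sulfur dioxide, which carries S1 with its two oxygens. In both reactions the bonds C8-S1 and C7-S1 are gone, and the ring is open. C8-C9 rises to a double bond, C5-C7 rises to a double bond, and C9-C5 drops to a single bond. The diene chain runs C7, C5, C9, C8, with methylene ends at C7 and C8. The one change between the members is the group on C9. In the isopropoxy member, an isopropoxy group is joined to C9 through its oxygen. In the oxazol-2-yl member, an oxazole ring is joined to C9 through the ring carbon between its nitrogen and oxygen. On each side, the group sits directly on C9, an atom whose bonds change. On the left-hand side, C9 stands two bonds from S1, by way of C8. On the right-hand side, C9 is an inner diene carbon, bonded to the methylene end C8.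

Either member's reaction energy is a difference between the separate, relaxed molecules of the two sides: right-hand side less left-hand side; the four numbers rest on the structures optimised at B3LYP-D3(BJ)/def2-SVP, on which the harmonic frequencies are computed at the same level; which member has the lower, that is the more negative, reaction energy is said only for differences above 1.0 kcal/mol; the reaction energies compared come from the single level B3LYP-D3(BJ)/def2-SVP, for the gas phase; in the zero-point-corrected energy each molecule's electronic energy is raised by the zero-point energy of its harmonic vibrations. In electronic energy, 2.4 kcal/mol is computed as the reaction energy of the isopropoxy member, 6.6 kcal/mol as that of the oxazol-2-yl member; the two differ by 4.2 kcal/mol, with the isopropoxy member the lower. In the zero-point-corrected energy the reaction energy of the isopropoxy member is -1.0 kcal/mol and that of the oxazol-2-yl member 3.2 kcal/mol, so that the isopropoxy member lies 4.2 kcal/mol lower. The difference, the oxazol-2-yl member's reaction energy less the isopropoxy member's, is itself a reaction energy: that of a formal exchange, the oxazol-2-yl member's reaction run forwards and the isopropoxy member's run backwards. On going from electronic energy to the zero-point-corrected energy the reaction energy of the isopropoxy member shifts by -3.4 kcal/mol, the one of the oxazol-2-yl member by -3.4 kcal/mol; the difference is +4.2 kcal/mol both times: unchanged to the tenth. Within the class (365 counted pairs from 285 reactions), signs aside, the median is 3.4 kcal/mol for a reaction energy's shift and 0.1 kcal/mol for a difference's change, and 0.3 kcal/mol bounds the change in eight pairs out of ten; a lower member can be named in electronic energy in 269 pairs: in the zero-point-corrected energy the same member is lower in 264, the other in none, and the call is too close in 5; this pair was itself counted. In the case of one more pair from this class, the difference in electronic energy is kept as the estimate in the zero-point-corrected energy, with 0.3 kcal/mol either way covering eight cases out of ten; of the 269 ranked pairs the ranking survives in 264; one reaction energy alone shifts by 3.4 kcal/mol in the median, at least double the 0.1 kcal/mol of a difference; the counts compare one setting with the other and give no verdict on the harmonic treatment. The rule holds exactly here: the difference is the same to the tenth at both settings; and the isopropoxy member keeps the lower reaction energy from electronic energy to the zero-point-corrected energy.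

How often such an estimate holds was counted on some computed cases of the class; for further cases it may hold less often.

B3LYP-D3(BJ)/def2-SVP puts the electronic reaction energies too low: on the same geometries ωB97M-V/def2-TZVP gives +11.2 kcal/mol for the isopropoxy member and +15.6 kcal/mol for the oxazol-2-yl member. With zero-point energy that makes +7.8 kcal/mol for the isopropoxy member, which is uphill, not downhill.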